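`C[C:6](C)=[CH:3]N.C=[CH:8][NH:7]C`

Four atoms, C3, C6, N7 and C8, make up the ring in which the bonds change at the saddle point of `C[C:6](C)=[CH:3]N.C=[CH:8][NH:7]C>>C=[CH:8][C@@H:3](N)[C:6](C)(C)[NH:7]C`. In `C[C:6](C)=[CH:3]N`, C3 carries an amino group and a hydrogen and is double-bonded to C6, which carries two methyl groups. In `C=[CH:8][NH:7]C`, N7 carries a methyl group and a hydrogen and is joined to C8, which is double-bonded to a methylene end. Across the ring, C8-C3 forms, N7-C6 forms, N7-C8 breaks and C6-C3 drops to a single bond. In the drawn product, C3 bears the amino group and C8, while C6 bears two methyl groups and N7.

The saddle point and the minima on both sides were optimised at B3LYP-D3(BJ)/def2-SVP, and each other level here is a single point on those structures. How high is the barrier of this step at the level of the geometry? How far does the number differ at each of the other two levels? The level is B3LYP-D3(BJ)/def2-SVP in the gas phase and the energies are given in electronic energy, unless something else is named; a barrier is counted from the separated molecules. For the geometry's own level, the calculation gives a barrier in electronic energy above the separated molecules at B3LYP-D3(BJ)/def2-SVP in the gas phase that comes to 59.2 kcal/mol. With the basis set kept, the first single point yields a barrier in electronic energy above the separated molecules at B3LYP/def2-SVP//B3LYP-D3(BJ)/def2-SVP in the gas phase that comes to 68.4 kcal/mol. Going from B3LYP-D3(BJ)/def2-SVP to B3LYP/def2-SVP//B3LYP-D3(BJ)/def2-SVP, in electronic energy in the gas phase, raises the barrier, counted from the separated molecules, by 9.2 kcal/mol. The second single point has a different functional and a different basis set, and it yields a barrier in electronic energy above the separated molecules at M06-2X/def2-TZVP//B3LYP-D3(BJ)/def2-SVP in the gas phase that comes to 63.0 kcal/mol. Going from B3LYP-D3(BJ)/def2-SVP to M06-2X/def2-TZVP//B3LYP-D3(BJ)/def2-SVP, in electronic energy in the gas phase, raises the barrier, counted from the separated molecules, by 3.8 kcal/mol.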